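In `C/[N+:2]([CH2-:1])=[CH:6]/c1ccccc1` the nitrogen N2 carries a methyl group and a formal positive charge. On one side of it sits the methylene end C1 with a formal negative charge, on the other C6, which bears a phenyl ring. In `CC(=O)[C:9]#[CH:3]` the triple bond joins C9, which holds the acetyl group, to C3, which holds only a hydrogen.

Which bonds must change to reach `CC(=O)[C:9]1=[CH:3][C@@H:6](c2ccccc2)[N:2](C)[CH2:1]1`? C6-C3 forms and C1-C9 forms, and a ring closes in the product. At the transition state the reacting atoms form a ring of five atoms. C6-N2 drops to a single bond. C3-C9 stays as the double bond inside the new ring, next to the acetyl group.

How high is the saddle point, and from where is that height counted? A convention comes before any number: unless something else is named, an energy here is an electronic energy at ωB97M-V/def2-TZVP on geometries from B3LYP-D3(BJ)/def2-SVP in the gas phase, and a barrier is counted from the separated molecules.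

What does this convention give for the step? The saddle point comes out with a barrier of -4.9 kcal/mol in electronic energy above the separated molecules at ωB97M-V/def2-TZVP//B3LYP-D3(BJ)/def2-SVP in the gas phase.

What is the climb when the count starts from the two molecules already held side by side? For that starting point the calculation finds a barrier of 3.0 kcal/mol in electronic energy above the complex of the two partners at ωB97M-V/def2-TZVP//B3LYP-D3(BJ)/def2-SVP in the gas phase.

How far apart do the two starting points lie at the level that produced the geometries? There, counted from the complex of the two partners the barrier in electronic energy at B3LYP-D3(BJ)/def2-SVP in the gas phase is 10.9 kcal/mol higher than counted from the separated molecules. Keep basis-set superposition in mind: with a double-zeta basis, partners that sit close use each other's basis functions, so the complex and the saddle point both come out a few kcal/mol too low relative to the separated molecules.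

What do other levels make of the same geometries? Side by side, keeping the structures of the saddle point and of the minima on both sides as B3LYP-D3(BJ)/def2-SVP gave them, the barrier in electronic energy above the separated molecules in the gas phase is -8.1 kcal/mol at B3LYP-D3(BJ)/def2-SVP, -9.2 kcal/mol at PBE0-D3(BJ)/def2-SVP, -6.1 kcal/mol at ωB97X-D/def2-SVP, -3.7 kcal/mol at ωB97X-D/def2-TZVP and -4.9 kcal/mol at ωB97M-V/def2-TZVP.

How does each of them stand against the level of the geometries? For one functional in the same basis, in electronic energy in the gas phase, the change from B3LYP-D3(BJ)/def2-SVP to PBE0-D3(BJ)/def2-SVP//B3LYP-D3(BJ)/def2-SVP lowers the barrier, counted from the separated molecules, by 1.1 kcal/mol. For another, in electronic energy in the gas phase, the change from B3LYP-D3(BJ)/def2-SVP to ωB97X-D/def2-SVP//B3LYP-D3(BJ)/def2-SVP raises the barrier, counted from the separated molecules, by 2.0 kcal/mol. With that functional in the other basis, in electronic energy in the gas phase, the change from B3LYP-D3(BJ)/def2-SVP to ωB97X-D/def2-TZVP//B3LYP-D3(BJ)/def2-SVP raises the barrier, counted from the separated molecules, by 4.4 kcal/mol.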